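The reactant `CNC(=O)[C@H:2]([O:5][CH:4]=[CH2:1])[CH:6]=[CH2:8]` is an allyl vinyl ether. The stereogenic carbon C2 carries three groups: the ether oxygen O5, the vinyl group made of C6 and C8, and a secondary amide whose nitrogen bears a methyl group. O5 is bonded on its other side to C4, and C4 is doubly bonded to the terminal methylene C1. The product `CNC(=O)/[CH:2]=[CH:6]\[CH2:8][CH2:1][CH:4]=[O:5]` is an open chain with an aldehyde at one end and an unsaturated amide at the other. Reading one drawing against the other gives the changes. C1-C8 forms and O5-C2 breaks. C4-O5 rises to a double bond, and C2-C6 rises to a double bond. C1-C4 drops to a single bond, and C6-C8 drops to a single bond. At the transition state the reacting atoms form a ring of six atoms, in a boat shape, with the amide carbonyl group s-cis to the developing C2-C6 double bond.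

The forecaster reasoned that the trade of an ether linkage and an alkene for a carbonyl group and a new carbon-carbon single bond should release energy. It reasoned that the amide would stabilise the new alkene by conjugation, while the cis geometry of that alkene should take back a comparable amount. For the barrier, the forecaster assumed that a chair would be the easiest route, and that the boat would cost extra through eclipsing and poorer orbital alignment. The forecaster thought that the amide on C2 would also help as the ether bond loosens.

An energy needs its convention stated: what follows is electronic energy at ωB97M-V/def2-TZVP on geometries from B3LYP-D3(BJ)/def2-SVP in the gas phase wherever nothing else is named, with each barrier counted from the reactant at its lowest located minimum. For this saddle point the calculation finds a barrier in electronic energy above the reactant at its lowest located minimum at ωB97M-V/def2-TZVP//B3LYP-D3(BJ)/def2-SVP in the gas phase that comes to 37.8 kcal/mol. On the height of the climb, the blind forecast of 33.0 kcal/mol for the barrier in electronic energy above the reactant at its lowest located minimum at ωB97M-V/def2-TZVP//B3LYP-D3(BJ)/def2-SVP in the gas phase came out 4.8 kcal/mol too low. The two sides of the step are separated by a -18.2 kcal/mol reaction energy in electronic energy between the separate, relaxed molecules of the two sides at ωB97M-V/def2-TZVP//B3LYP-D3(BJ)/def2-SVP in the gas phase. The blind forecast of -20.0 kcal/mol for the reaction energy in electronic energy between the separate, relaxed molecules of the two sides at ωB97M-V/def2-TZVP//B3LYP-D3(BJ)/def2-SVP in the gas phase came out 1.8 kcal/mol too low, which counts as a hit.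

The same saddle point can be quoted at other levels of theory: on the geometries optimised at B3LYP-D3(BJ)/def2-SVP, the saddle point's and those of the minima on both sides, the barrier in electronic energy above the reactant at its lowest located minimum in the gas phase comes to 30.1 kcal/mol at B3LYP-D3(BJ)/def2-SVP, 34.2 kcal/mol at PBE0-D3(BJ)/def2-SVP, 33.4 kcal/mol at PBE0-D3(BJ)/def2-TZVP, 36.4 kcal/mol at ωB97X-D/6-311+G(d,p) and 37.8 kcal/mol at ωB97M-V/def2-TZVP. Each of these can be referred to the level of the geometry. Set against B3LYP-D3(BJ)/def2-SVP, PBE0-D3(BJ)/def2-SVP//B3LYP-D3(BJ)/def2-SVP raises the barrier, counted from the reactant at its lowest located minimum, by 4.1 kcal/mol, both in electronic energy in the gas phase. With the triple-zeta basis, set against B3LYP-D3(BJ)/def2-SVP, PBE0-D3(BJ)/def2-TZVP//B3LYP-D3(BJ)/def2-SVP raises the barrier, counted from the reactant at its lowest located minimum, by 3.2 kcal/mol, both in electronic energy in the gas phase. Set against B3LYP-D3(BJ)/def2-SVP, ωB97X-D/6-311+G(d,p)//B3LYP-D3(BJ)/def2-SVP raises the barrier, counted from the reactant at its lowest located minimum, by 6.3 kcal/mol, both in electronic energy in the gas phase.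

The medium is the remaining variable. For the polar solvent, going from the gas phase to a conductor-like polarizable continuum model of acetonitrile at B3LYP-D3(BJ)/def2-SVP, in electronic energy, moves the barrier, counted from the reactant at its lowest located minimum, by 0.6 kcal/mol, which counts as about the same, and going from the gas phase to the SMD (solvation model based on density) continuum model of acetonitrile at B3LYP-D3(BJ)/def2-SVP, in electronic energy, moves the barrier, counted from the reactant at its lowest located minimum, by 0.9 kcal/mol, which counts as about the same. For the hydrocarbon solvent, going from the gas phase to a conductor-like polarizable continuum model of toluene at B3LYP-D3(BJ)/def2-SVP, in electronic energy, moves the barrier, counted from the reactant at its lowest located minimum, by 0.3 kcal/mol, which counts as about the same, and going from the gas phase to the SMD (solvation model based on density) continuum model of toluene at B3LYP-D3(BJ)/def2-SVP, in electronic energy, moves the barrier, counted from the reactant at its lowest located minimum, by 0.6 kcal/mol, which counts as about the same.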